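`C[N:8]=[N+:5]=[N-:1].c1cc(C[C:3]#[CH:9])co1`

The ring where the bonds change has five atoms, N8, N5 and N1 from the azide and C3 and C9 from the alkyne: `C[N:8]=[N+:5]=[N-:1].c1cc(C[C:3]#[CH:9])co1>>C[n:8]1[n:5][n:1][c:3](Cc2ccoc2)[cH:9]1`. The azide here is methyl azide, a chain of three nitrogens with the methyl group on N8. N5, in the middle, carries the formal plus charge and N1, the open end, the formal minus charge. The alkyne is terminal: C9 is the end carbon and bears a hydrogen, and C3 bears a methylene group. That methylene links C3 to a furan ring, at a ring carbon that is not bonded to the oxygen. N8-C9 forms, joining the methyl-bearing nitrogen to the end carbon of the alkyne. N1-C3 forms, joining the open end of the azide to the substituted alkyne carbon. No bond is drawn breaking. C9-C3, the triple bond of the alkyne, becomes a ring bond, and N8-N5 and N5-N1, the two azide bonds, become ring bonds as well. The product has a new five-membered ring of three nitrogens and two carbons. In it N8 bears the methyl group, C9 its hydrogen and C3 the methylene.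

37 reactions that we have computed ourselves make up a card (the numbers of one class's reactions, counted together) of this reaction's class: each is, as drawn, a 1,3-dipolar cycloaddition of an azide to an alkyne; without exception they pair an azide with a terminal alkyne; where a reaction has more than one path, the card counts the one that bonds the substituted carbon of the alkyne to the terminal nitrogen of the azide. The card's members are told apart by the group on the azide's nitrogen and the group on the methylene carbon beside a terminal triple bond; no other drawn feature differs among them. At ωB97M-V/def2-TZVP//B3LYP-D3(BJ)/def2-SVP in the gas phase, all energies are electronic; a barrier counts from the separated molecules. Eight of ten barriers of the card lie between 17.6 kcal/mol and 20.5 kcal/mol; the median is 19.4 kcal/mol. Estimating each member by the median of all the others gives a mean absolute error of 0.8 kcal/mol, and 89% of the members come out within two kcal/mol. The card's estimate for this reaction, made without it, comes to 19.4 kcal/mol. 19.3 kcal/mol is the barrier from this reaction's own calculation. This reaction's barrier falls inside the span of eight of ten of the card's barriers. The estimate is 0.1 kcal/mol too high; this miss is smaller than the card's mean error, 0.8 kcal/mol. At the saddle point, in eight of ten of the card's reactions N8-C9 measures between 2.15 Å and 2.21 Å; the card's estimate is 2.18 Å, the calculated length 2.19 Å; in eight of ten of the card's reactions N1-C3 measures between 2.17 Å and 2.24 Å; the card's estimate is 2.20 Å, the calculated length 2.20 Å. The two forming bonds are equally long to within 0.03 Å, in the estimate and in the calculation.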